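The question is how high the chair and boat barriers lie when `C=CCB(OC)OC` adds to `O=CC(F)F`, and how the two transition states compare.

In `CO[B:4](OC)[CH2:1][CH:7]=[CH2:2]`, boron B4 carries two methoxy groups and the methylene carbon C1. C1 is joined to C7, which bears one hydrogen and is double-bonded to the terminal methylene carbon C2. In `FC(F)[CH:6]=[O:8]`, the carbonyl carbon C6 carries one hydrogen and a difluoromethyl group, and its double bond goes to O8.

Two bonds form and one breaks: the new bond C2-C6 forms, the new bond B4-O8 forms and C1-B4 breaks. In the same step, C7-C1 rises to a double bond, C2-C7 drops to a single bond and O8-C6 drops to a single bond. At the transition state, the reacting atoms B4, C1, C7, C2, C6 and O8 form a ring of six atoms.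

Both paths make and break these same bonds. They go by two names: the chair path leads to `[CH2:1]=[CH:7][CH2:2][C@@H:6]([O:8][B:4](OC)OC)C(F)F` and the boat path leads to `[CH2:1]=[CH:7][CH2:2][C@H:6]([O:8][B:4](OC)OC)C(F)F`. The two products are drawn as mirror images, but the hand shown at C6 is arbitrary: each path gives both enantiomers.

The forecaster reasoned that the chair would stagger the bonds around the ring. The forecaster thought that the chair would allow the difluoromethyl group a pseudo-equatorial position. The forecaster reasoned that the boat would eclipse the bonds along the ring and would bring the methoxy groups and the difluoromethyl group into contact. The forecaster assumed that no other substituent on the allyl part would favour the boat. The forecaster expected that the chair path would have the lower barrier, and it judged that the gap would be of the size usual for chair against boat in six-atom arrays.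

The level is ωB97M-V/def2-TZVP//B3LYP-D3(BJ)/def2-SVP in the gas phase and the energies are given in electronic energy, unless something else is named; a barrier is counted from the separated molecules. The blind forecast that the chair path would have the lower barrier holds: the barrier in electronic energy above the separated molecules at ωB97M-V/def2-TZVP//B3LYP-D3(BJ)/def2-SVP in the gas phase on the boat path, 9.0 kcal/mol, is higher than that on the chair path, 3.5 kcal/mol. As for the size of the gap, the blind forecast of 5.0 kcal/mol for the gap by which the chair path would lie below the other, both barriers taken in electronic energy above the separated molecules at ωB97M-V/def2-TZVP//B3LYP-D3(BJ)/def2-SVP in the gas phase, came out 0.5 kcal/mol too small, which counts as a hit.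

For the fork in the calculation, the chair path is favoured over the boat path, of the paths computed, and the barrier in electronic energy above the separated molecules at ωB97M-V/def2-TZVP//B3LYP-D3(BJ)/def2-SVP in the gas phase of the chair path lies 5.5 kcal/mol below that of the boat path. Turning to the product side, the reaction energy in electronic energy between the separate, relaxed molecules of the two sides at ωB97M-V/def2-TZVP//B3LYP-D3(BJ)/def2-SVP in the gas phase on the boat path, -51.7 kcal/mol, and that on the chair path, -51.8 kcal/mol, are about the same. The small gap between them can only come from the conformers computed.

How far have the bonds come at each transition state? For this question, charges are IAO charges and bond orders are Wiberg bond orders in the IAO basis, at B3LYP-D3(BJ)/def2-SVP. The transition state is early in both paths. Across the reacting atoms, the two paths are about the same in the mean share of their change in bond order that the three forming and breaking bonds have made, the charge on C2, the charge on C1, the charge on B4, the charge on O8, the charge on C6 and the synchronicity, all at the transition state.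

Bond by bond, the link from boron to oxygen is the one to follow. At the chair transition state, B4-O8 is further along than C1-B4. The boat path gives two statements on that same bond: B4-O8 is further along than C2-C6 at the boat transition state, and at the boat transition state, C1-B4 is less advanced than B4-O8.

A final pair of barriers belongs to the method that gave the geometries: the barrier in electronic energy above the separated molecules at B3LYP-D3(BJ)/def2-SVP in the gas phase on the boat path, 2.3 kcal/mol, is higher than that on the chair path, -2.0 kcal/mol.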